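`O=[C:1]([N:8]=[N+:6]=[N-:3])[CH:4]1CC1>>[N:3]#[N:6].O=[C:1]=[N:8][CH:4]1CC1`

`O=[C:1]([N:8]=[N+:6]=[N-:3])[CH:4]1CCC1>>[N:3]#[N:6].O=[C:1]=[N:8][CH:4]1CCC1`

Each of the two reactions drawn here, read from left to right, is a Curtius rearrangement.

The acyl azide unit stays the same in the cyclopropyl member and the cyclobutyl member: the carbonyl carbon C1 bears the oxygen, the ring carbon C4 and the azide chain of N8, N6 and N3, which is joined to C1 through N8. In both reactions C4-N8 forms, C4-C1 breaks and N8-N6 breaks. C1-N8 rises to a double bond, and N6-N3 rises to a triple bond. The cyclopropyl member carries a three-membered ring, the cyclobutyl member a four-membered ring. That ring is the one group that is changed. It sits on C1, and its attachment atom C4 is itself a reacting atom, which loses one bond and gains another. The products of each member are dinitrogen, from N3 and N6, and an isocyanate, in which C1 is double-bonded to oxygen and to N8, and N8 bears the ring.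

Every barrier below is an electronic energy at B3LYP-D3(BJ)/def2-SVP; the zero of both barriers is the reactant at its lowest located minimum; both media use one set of geometries, optimised in the gas phase; which barrier is the lower is said only for gaps over 1.0 kcal/mol. In the gas phase the calculation gives 41.6 kcal/mol for the cyclopropyl member and 34.4 kcal/mol for the cyclobutyl member; the cyclobutyl member's is the lower by 7.2 kcal/mol. The barriers in a conductor-like polarizable continuum model of toluene are 40.4 kcal/mol for the cyclopropyl member and 33.7 kcal/mol for the cyclobutyl member; the gap is 6.7 kcal/mol, and the lower barrier is the cyclobutyl member's. Set against the gas phase, the conductor-like model of toluene moves the cyclopropyl member's barrier by -1.2 kcal/mol and the cyclobutyl member's by -0.7 kcal/mol; the gap, the cyclobutyl member's barrier less the cyclopropyl member's, goes from -7.2 kcal/mol to -6.7 kcal/mol: a move of 0.5 kcal/mol. Taking the counted pairs of the class together, 238 pairs of 183 reactions, 0.8 kcal/mol is the median size of a barrier's move and 0.1 kcal/mol that of a gap's; eight of ten gaps move by 0.3 kcal/mol or less; where the gap is called in the gas phase, in 100 pairs, the order holds in the conductor-like model of toluene in 91, turns in none and is too close to call in 9; the class's count takes in this pair too. If a further pair of this class is in question, the gap in the gas phase carries over to the conductor-like model of toluene as it is, within 0.3 kcal/mol in eight cases of ten; a barrier by itself moves by 0.8 kcal/mol in the median, at least twice as far as a gap (0.1 kcal/mol); these numbers are on the change of medium alone, not on how true the continuum model is. For this pair the gap's move is 0.5 kcal/mol: beyond the 0.3 kcal/mol that covers eight cases of ten; the pair's order holds: the cyclobutyl member has the lower barrier in the gas phase and in the conductor-like model of toluene.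

How often such an estimate holds was counted on some computed cases of the class; for further cases it may hold less often.

Outside that comparison, on the same geometries, the more reliable ωB97M-V/def2-TZVP gives gas-phase barriers of 32.8 kcal/mol for the cyclopropyl member and 26.6 kcal/mol for the cyclobutyl member.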